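Shown `C[CH:7]=[N+:2]=[N-:4].CO[C:5](C)=[CH2:1]>>CO[C@@:5]1(C)[C@H:7](C)[N:2]=[N:4][CH2:1]1`, the forecaster reasoned that the step should run through one cyclic transition state. As drawn, from left to right, this step is a 1,3-dipolar cycloaddition of a diazo compound to an alkene. Partner A is `C[CH:7]=[N+:2]=[N-:4]`, which bears N2, N4 and C7, and partner B is `[CH2:1]=[C:5](C)OC`, which bears C1 and C5. The product `CO[C@:5]1(C)[CH2:1][N:4]=[N:2][C@H:7]1C` is a five-membered ring. In it C5 bears the methoxy and methyl groups, C7 bears a methyl group, and C1 is the methylene carbon. Two bonds form, C7-C5 and N4-C1.

The forecaster reasoned that partner A would act as a nucleophilic dipole, electron-rich at C7. It assumed that partner B would be electron-rich too. In the forecaster's view, C1 would be the nucleophilic end of partner B and C5 its electrophilic end. The forecaster argued that the main orbital pairing should therefore join N4, the electrophilic end of the dipole, to C1. That contact was expected to be the further advanced of the two. The forecaster expected C7-C5 to stay long, through poorer orbital matching and through the substitution at C5, a carbon that would become quaternary. The forecaster guessed a length for each of the two contacts on this reasoning.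

The barrier was approached from the same electronic argument. With both partners electron-rich, the forecaster judged the frontier orbitals to be mismatched. It reasoned that the methoxy group would raise the occupied orbital of partner B and give a nucleophilic dipole no help. The methyl groups were expected to add some further cost. From these considerations the forecaster guessed a figure for the barrier. It thought the strongly exothermic step would pull the transition state toward the reactants, and it thought the asynchrony would pull the other way. Weighing the two, the forecaster concluded that the transition state would be central.

The calculation can now be taken up one item at a time, beginning with the course of the path. Along the path the bonds change in one stage. The reacting atoms form a ring of five atoms at the saddle point, which carries a single imaginary frequency of 488i cm-1. The optimised structure has C7-C5 at 2.24 Å at the transition state. The forecast of 2.50 Å for C7-C5 is 0.26 Å longer than the calculated value. For the nitrogen-carbon contact the calculation has N4-C1 at 2.23 Å. On this second distance, the forecast of 2.15 Å for N4-C1 is 0.08 Å shorter than the calculated value and counts as a hit. The path closes with C7-C5 at 1.55 Å at the product end of the path and N4-C1 at 1.48 Å.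

Lengths alone leave open how far the electrons have reorganised, and bond orders address that question. By bond order is meant the Wiberg bond order in the IAO basis, by charge the IAO charge, at B3LYP-D3(BJ)/def2-SVP. The saddle point carries a C7-C5 bond order of 0.35 at the transition state and an N4-C1 bond order of 0.34. Among the bonds already present in the reactants, the structure shows a C7-N2 bond order of 1.24, a C5-C1 bond order of 1.48 and an N2-N4 bond order of 2.26. The two forming bonds have made 36% of their change in bond order on average, and the structure has a synchronicity of 0.96 at the transition state. As to the position of the saddle point along the path, the blind forecast that the transition state would be central does not hold: the saddle point is early.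

Energies come last in this discussion, and one convention governs them: unless the sentence names something else, read every energy as electronic energy at ωB97M-V/def2-TZVP on geometries from B3LYP-D3(BJ)/def2-SVP in the gas phase and every barrier as measured from the separated molecules. The frontier orbitals of the separate partners supply the first comparison, in which the gap from the HOMO of partner A to the LUMO of partner B at B3LYP-D3(BJ)/def2-SVP, 6.7 eV, is larger than the gap from the HOMO of partner B to the LUMO of partner A at B3LYP-D3(BJ)/def2-SVP, 4.9 eV. On the charges, partner A has given up 0.04 e of charge at the transition state. The cost of reaching the saddle-point geometry can be divided between the partners, and here the electronic distortion energy of partner B at B3LYP-D3(BJ)/def2-SVP in the gas phase, 11.7 kcal/mol, is smaller than that of partner A, 22.6 kcal/mol. In the full balance, the 22.6 kcal/mol of electronic energy to distort partner A, the 11.7 kcal/mol of electronic energy to distort partner B and the electronic interaction energy of -15.6 kcal/mol between them add up to the barrier of 18.7 kcal/mol in electronic energy above the separated molecules at B3LYP-D3(BJ)/def2-SVP in the gas phase. For the step as a whole the calculation finds a -34.0 kcal/mol reaction energy in electronic energy between the separate, relaxed molecules of the two sides at ωB97M-V/def2-TZVP//B3LYP-D3(BJ)/def2-SVP in the gas phase. The height of the barrier remains the final question. Level after level on the same structures (the saddle point and the minima on both sides, from B3LYP-D3(BJ)/def2-SVP), the barrier in electronic energy above the separated molecules in the gas phase reads 18.7 kcal/mol at B3LYP-D3(BJ)/def2-SVP, 21.4 kcal/mol at B3LYP-D3(BJ)/def2-TZVP, 18.4 kcal/mol at PBE0-D3(BJ)/def2-SVP, 20.3 kcal/mol at PBE0-D3(BJ)/def2-TZVP and 22.5 kcal/mol at ωB97M-V/def2-TZVP. The blind forecast of 22.0 kcal/mol for the barrier in electronic energy above the separated molecules at ωB97M-V/def2-TZVP//B3LYP-D3(BJ)/def2-SVP in the gas phase lies 0.5 kcal/mol under the calculated value and counts as a hit.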